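Bonds to make in `[N-:5]=[N+:4]=[O:6].C[C:2]#[C:3]c1ccco1>>C[c:2]1[n:5][n:4][o:6][c:3]1-c1ccco1`: O6-C3 and N5-C2. On the drawing, no atom pair bonded on the left comes apart on the right. O6-N4, N4-N5 and C3-C2 keep their atoms joined and end up inside the new ring. Reading the left side for later: N4 is the middle atom of the three-atom partner, with N5 at one end and O6 at the other. N5 carries the formal minus charge and N4 the formal plus. C2 and C3 share a triple bond, C2 carries the methyl group and C3 carries the furan ring, and both groups stay where they are on the right. The two ends of the three-atom partner each bond to one alkyne carbon, so the drawn product has a new ring of five atoms: C2, N5, N4, O6 and C3.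

The step drawn here, read from left to right, is a 1,3-dipolar cycloaddition of nitrous oxide to an alkyne.

The saddle point and the minima on both sides were optimised at B3LYP-D3(BJ)/def2-SVP, and at the saddle point the reacting atoms form a ring of five atoms. Every other level in these notes is a single point on those geometries. How high is the barrier to closing this ring, and how far does that number shift from level to level? What does the reaction energy come to at each level?

Shifts come first, for this one saddle point. What follows is electronic energy at B3LYP-D3(BJ)/def2-SVP in the gas phase, with each barrier counted from the separated molecules, wherever nothing else is named.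

Start with the level that changes only the basis set. Going from B3LYP-D3(BJ)/def2-SVP to B3LYP-D3(BJ)/def2-TZVP//B3LYP-D3(BJ)/def2-SVP, in electronic energy in the gas phase, raises the barrier, counted from the separated molecules, by 2.7 kcal/mol.

Next comes a level with a new functional and a new basis set. Going from B3LYP-D3(BJ)/def2-SVP to M06-2X/6-311+G(d,p)//B3LYP-D3(BJ)/def2-SVP, in electronic energy in the gas phase, raises the barrier, counted from the separated molecules, by 6.1 kcal/mol.

Then another functional, with the basis set of the step just taken. Going from B3LYP-D3(BJ)/def2-SVP to ωB97X-D/6-311+G(d,p)//B3LYP-D3(BJ)/def2-SVP, in electronic energy in the gas phase, raises the barrier, counted from the separated molecules, by 5.6 kcal/mol.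

Finally, that functional again, now with the basis set of the very first change. Going from B3LYP-D3(BJ)/def2-SVP to ωB97X-D/def2-TZVP//B3LYP-D3(BJ)/def2-SVP, in electronic energy in the gas phase, raises the barrier, counted from the separated molecules, by 8.3 kcal/mol.

Now the barriers themselves, in the same order of levels, with the geometry's own level at the head. In the calculation, with the saddle point and the minima on both sides kept as optimised at B3LYP-D3(BJ)/def2-SVP, the barrier in electronic energy above the separated molecules in the gas phase comes to 24.7 kcal/mol at B3LYP-D3(BJ)/def2-SVP, 27.4 kcal/mol at B3LYP-D3(BJ)/def2-TZVP, 30.8 kcal/mol at M06-2X/6-311+G(d,p), 30.3 kcal/mol at ωB97X-D/6-311+G(d,p) and 33.0 kcal/mol at ωB97X-D/def2-TZVP.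

Now the reaction energies, in that same order. For the two sides of the step, the calculation has a reaction energy that comes to -44.4 kcal/mol between the separate, relaxed molecules of the two sides, in electronic energy at B3LYP-D3(BJ)/def2-SVP in the gas phase. Beside it stands a reaction energy that comes to -38.6 kcal/mol between the separate, relaxed molecules of the two sides, in electronic energy at B3LYP-D3(BJ)/def2-TZVP//B3LYP-D3(BJ)/def2-SVP in the gas phase. The next entry is a reaction energy that comes to -44.3 kcal/mol between the separate, relaxed molecules of the two sides, in electronic energy at M06-2X/6-311+G(d,p)//B3LYP-D3(BJ)/def2-SVP in the gas phase. Then comes a reaction energy that comes to -43.9 kcal/mol between the separate, relaxed molecules of the two sides, in electronic energy at ωB97X-D/6-311+G(d,p)//B3LYP-D3(BJ)/def2-SVP in the gas phase. Closing the row is a reaction energy that comes to -41.9 kcal/mol between the separate, relaxed molecules of the two sides, in electronic energy at ωB97X-D/def2-TZVP//B3LYP-D3(BJ)/def2-SVP in the gas phase.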